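Notes to self, one saddle point and its many barriers. The ring to look at: in `CS(=O)(=O)[N:5]=[N+:7]=[N-:3].N#CC[CH:8]=[CH2:1]>>CS(=O)(=O)[N:5]1[N:7]=[N:3][C@@H:8](CC#N)[CH2:1]1` the reacting atoms N5, N7, N3, C8 and C1 form a ring of five atoms at the transition state. The step drawn here, read from left to right, is a 1,3-dipolar cycloaddition of an azide to an alkene.

Reading the drawing: N5 carries the sulfonyl group, C8 carries the cyanomethyl arm, and C1 is the methylene end of the alkene. Two bonds form, N5-C1 and N3-C8. N5-N7 drops to a single bond, and C1-C8 drops to a single bond. N7 and N3 stay joined, and the product holds a five-membered ring with a double bond between those two nitrogens.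

So what is open? How high is the barrier of this one structure? In which kind of energy is it quoted, and from which zero is it counted? These choices give several correct numbers for the same saddle point, and I want them kept apart here.

One convention before any energy: unless the sentence names something else, read every energy as electronic energy at ωB97M-V/def2-TZVP on geometries from B3LYP-D3(BJ)/def2-SVP in the gas phase and every barrier as measured from the separated molecules. The calculation gives the step an 18.3 kcal/mol barrier above the separated molecules, in electronic energy at ωB97M-V/def2-TZVP//B3LYP-D3(BJ)/def2-SVP in the gas phase.

Now the ladder of kinds of energy, one rung at a time. Zero-point energy is the opening rung. The step now has a 19.6 kcal/mol barrier above the separated molecules, in electronic energy with zero-point energy at ωB97M-V/def2-TZVP//B3LYP-D3(BJ)/def2-SVP in the gas phase. Next comes an 18.9 kcal/mol barrier above the separated molecules, in enthalpy at ωB97M-V/def2-TZVP//B3LYP-D3(BJ)/def2-SVP in the gas phase. The following rung brings a 33.0 kcal/mol barrier above the separated molecules, in free energy (harmonic, 1 atm) at ωB97M-V/def2-TZVP//B3LYP-D3(BJ)/def2-SVP in the gas phase. Treating the low modes differently brings a 33.4 kcal/mol barrier above the separated molecules, in free energy (low modes after Grimme, 1 atm) at ωB97M-V/def2-TZVP//B3LYP-D3(BJ)/def2-SVP in the gas phase.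

That leaves the standard state. For a dissolved species, the standard state is the reference concentration to which its free energy is referred, with each species held at a fixed amount per volume. Back on the harmonic rung, the step has a 31.1 kcal/mol barrier above the separated molecules, in free energy (harmonic, 1 M) at ωB97M-V/def2-TZVP//B3LYP-D3(BJ)/def2-SVP in the gas phase. The low-mode rung carries a 31.5 kcal/mol barrier above the separated molecules, in free energy (low modes after Grimme, 1 M) at ωB97M-V/def2-TZVP//B3LYP-D3(BJ)/def2-SVP in the gas phase.

Now the zero itself. The other starting point is the complex that the two partners form. From there the step has a 24.8 kcal/mol barrier above the complex of the two partners, in electronic energy at ωB97M-V/def2-TZVP//B3LYP-D3(BJ)/def2-SVP in the gas phase. The top rung of the ladder, from this same start, carries a 27.0 kcal/mol barrier above the complex of the two partners, in free energy (low modes after Grimme, 1 M) at ωB97M-V/def2-TZVP//B3LYP-D3(BJ)/def2-SVP in the gas phase.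

Then the distance between the two zeros. Counted from the complex of the two partners the barrier in electronic energy at B3LYP-D3(BJ)/def2-SVP in the gas phase is 9.5 kcal/mol higher than counted from the separated molecules. Keep basis-set superposition in mind: with a double-zeta basis, partners that sit close use each other's basis functions, so the complex and the saddle point both come out a few kcal/mol too low relative to the separated molecules.

Last, where the step leads: to the ring of `CS(=O)(=O)N1C[C@H](CC#N)N=N1`. The step has a reaction energy of -23.7 kcal/mol between the minima at the two ends of the path, in electronic energy at ωB97M-V/def2-TZVP//B3LYP-D3(BJ)/def2-SVP in the gas phase. The geometry level shows a reaction energy of -19.7 kcal/mol between the minima at the two ends of the path, in electronic energy at B3LYP-D3(BJ)/def2-SVP in the gas phase.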